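`c1ccc([C:1]#[N+:4][S-:5])cc1.Fc1cc(F)cc([C:3]#[CH:7])c1`

You have to make two bonds here, C1-C7 and S5-C3, in `c1ccc([C:1]#[N+:4][S-:5])cc1.Fc1cc(F)cc([C:3]#[CH:7])c1>>Fc1cc(F)cc(-[c:3]2[s:5][n:4][c:1](-c3ccccc3)[cH:7]2)c1`. Nothing is broken outright: C1-N4 and C7-C3, both drawn triple on the left, stay in place as ring bonds of the product. As drawn, from left to right, this step is a 1,3-dipolar cycloaddition of a nitrile sulfide to an alkyne.

Look at the partners in turn. C1 carries a phenyl group and a triple bond to N4, and N4 carries S5, with a formal plus on N4 and a formal minus on S5. In the alkyne, C3 bears the difluorophenyl ring and C7 bears a hydrogen. Now join them: C7 goes to C1, S5 goes to C3, so a ring closes. The product holds a five-membered ring. Walk round it and you meet C3, S5, N4, C1 and C7.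

The saddle point and the minima on both sides were optimised at B3LYP-D3(BJ)/def2-SVP, and every other level you meet today is a single point on those geometries. So what are your open questions? How high is the barrier? And what does a change of level do to that number? For all that comes, the level is B3LYP-D3(BJ)/def2-SVP in the gas phase, the energies are given in electronic energy and a barrier is counted from the separated molecules, unless something else is named.

Let us take the shifts before the barriers, starting with the levels that keep the functional and swap the basis set. What happens with B3LYP-D3(BJ)/6-31G(d)? In electronic energy in the gas phase, the change from B3LYP-D3(BJ)/def2-SVP to B3LYP-D3(BJ)/6-31G(d)//B3LYP-D3(BJ)/def2-SVP moves the barrier, counted from the separated molecules, by 0.1 kcal/mol: the two values count as about the same. And with B3LYP-D3(BJ)/def2-TZVP? In electronic energy in the gas phase, the change from B3LYP-D3(BJ)/def2-SVP to B3LYP-D3(BJ)/def2-TZVP//B3LYP-D3(BJ)/def2-SVP raises the barrier, counted from the separated molecules, by 2.4 kcal/mol.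

Now you change the functional as well. What does ωB97X-D/6-311+G(d,p) do? In electronic energy in the gas phase, the change from B3LYP-D3(BJ)/def2-SVP to ωB97X-D/6-311+G(d,p)//B3LYP-D3(BJ)/def2-SVP raises the barrier, counted from the separated molecules, by 6.1 kcal/mol. Then take ωB97X-D/def2-TZVP. In electronic energy in the gas phase, the change from B3LYP-D3(BJ)/def2-SVP to ωB97X-D/def2-TZVP//B3LYP-D3(BJ)/def2-SVP raises the barrier, counted from the separated molecules, by 6.7 kcal/mol.

Now write the barriers themselves into your notes, in the same order. Level after level on the same structures (the saddle point and the minima on both sides, from B3LYP-D3(BJ)/def2-SVP), the barrier in electronic energy above the separated molecules in the gas phase reads 6.3 kcal/mol at B3LYP-D3(BJ)/def2-SVP, 6.4 kcal/mol at B3LYP-D3(BJ)/6-31G(d), 8.7 kcal/mol at B3LYP-D3(BJ)/def2-TZVP, 12.4 kcal/mol at ωB97X-D/6-311+G(d,p) and 13.0 kcal/mol at ωB97X-D/def2-TZVP.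

What about the two ends of the step? The calculation gives you a reaction energy of -80.4 kcal/mol at B3LYP-D3(BJ)/def2-SVP in the gas phase, in electronic energy, between the separate, relaxed molecules of the two sides. Next in your notes goes a reaction energy of -80.6 kcal/mol at B3LYP-D3(BJ)/6-31G(d)//B3LYP-D3(BJ)/def2-SVP in the gas phase, in electronic energy, between the separate, relaxed molecules of the two sides. Then comes a reaction energy of -77.2 kcal/mol at B3LYP-D3(BJ)/def2-TZVP//B3LYP-D3(BJ)/def2-SVP in the gas phase, in electronic energy, between the separate, relaxed molecules of the two sides. The remaining two entries are a reaction energy of -81.6 kcal/mol at ωB97X-D/6-311+G(d,p)//B3LYP-D3(BJ)/def2-SVP in the gas phase, in electronic energy, between the separate, relaxed molecules of the two sides and a reaction energy of -84.0 kcal/mol at ωB97X-D/def2-TZVP//B3LYP-D3(BJ)/def2-SVP in the gas phase, in electronic energy, between the separate, relaxed molecules of the two sides.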